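Look at what you have on the board: the dipole `COC(=O)C[N+:1](=[CH2:6])[O-:7]` and the alkene `CC/[CH:9]=[CH:8]/C`. In the dipole, C6 is a methylene end bonded to N1. N1 is formally positive, and O7 sits on that same nitrogen with a formal negative charge. N1 also carries the chain that ends in the ester group. In the alkene, C8 bears a methyl group, C9 bears an ethyl group, and the double bond between them is trans.

What has to happen? C6 and O7 must each bond to an alkene carbon, and the product is a ring of five atoms. How many ways are there to pair them? There are two. C6-C8 forms along with O7-C9, which gives `CC[C@H:9]1[O:7][N:1](CC(=O)OC)[CH2:6][C@@H:8]1C`; or C6-C9 forms along with O7-C8, which gives `CC[C@H:9]1[CH2:6][N:1](CC(=O)OC)[O:7][C@@H:8]1C`. C8-C9 and C6-N1 each drop to a single bond on every path. Each pairing can go exo or endo, named by the methyl group, and the endo route of the C6-C8 pairing ends in `CC[C@@H]1ON(CC(=O)OC)C[C@H]1C`. That is the mirror image of the product drawn above for this pairing, but the hand drawn is arbitrary: each path gives both enantiomers. That makes four paths: the exo and the endo methyl-bearing carbon at carbon paths, and the exo and the endo methyl-bearing carbon at oxygen paths.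

Which should come lowest, judging from the structures alone? The forecaster reasoned that a methyl against an ethyl would give the alkene only a weak electronic bias. It thought that the group on nitrogen would leave the C6 end short of room and the oxygen end open. The forecaster expected that the ethyl-bearing C9 would go onto O7 and the methyl-bearing C8 onto C6. It reasoned that the alkene would offer no conjugating group to help an endo arrangement. The forecaster expected that exo would ease the contact with the group on nitrogen. It judged that the endo penalty would exceed the penalty for the other pairing. The forecaster expected that the barriers would rise from the exo methyl-bearing carbon at carbon path through the exo methyl-bearing carbon at oxygen path and the endo methyl-bearing carbon at carbon path to the endo methyl-bearing carbon at oxygen path.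

Unless something else is named, barriers are counted from the separated molecules and given in electronic energy, in the gas phase, at ωB97M-V/def2-TZVP//B3LYP-D3(BJ)/def2-SVP. Now the sequence of the four paths. The blind forecast that the barriers would rise in the order the exo methyl-bearing carbon at carbon path, the exo methyl-bearing carbon at oxygen path, the endo methyl-bearing carbon at carbon path and the endo methyl-bearing carbon at oxygen path does not hold: in rising order of the barrier in electronic energy above the separated molecules at ωB97M-V/def2-TZVP//B3LYP-D3(BJ)/def2-SVP in the gas phase: the exo methyl-bearing carbon at oxygen path, 12.2 kcal/mol, and the endo methyl-bearing carbon at carbon path, 12.6 kcal/mol, about the same; the exo methyl-bearing carbon at carbon path, 13.8 kcal/mol, and the endo methyl-bearing carbon at oxygen path, 14.2 kcal/mol, about the same.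

Next, look inside the transition states. Bond orders are Wiberg bond orders in the IAO basis and charges are IAO charges, at B3LYP-D3(BJ)/def2-SVP. The transition state is early in all four paths. How far have the new bonds come? Take the paths one at a time. C6-C8 has made 38% of its change in bond order at the transition state of the exo methyl-bearing carbon at carbon path, and O7-C9 has made 34% of its change in bond order. Turn to the second pairing. C6-C9 has made 40% of its change in bond order at the transition state of the endo methyl-bearing carbon at oxygen path, and O7-C8 has made 33% of its change in bond order. The exo member of that pairing comes next. C6-C9 has made 40% of its change in bond order at the transition state of the exo methyl-bearing carbon at oxygen path, and O7-C8 has made 33% of its change in bond order. Now go back to the first pairing for its endo member. C6-C8 has made 41% of its change in bond order at the transition state of the endo methyl-bearing carbon at carbon path, and O7-C9 has made 33% of its change in bond order.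

What charge does O7 carry at these points? You find O7 with a charge of -0.45 e at the transition state of the exo methyl-bearing carbon at carbon path and O7 with a charge of -0.45 e at the transition state of the endo methyl-bearing carbon at oxygen path. The other two paths have O7 with a charge of -0.47 e at the transition state of the exo methyl-bearing carbon at oxygen path and O7 with a charge of -0.47 e at the transition state of the endo methyl-bearing carbon at carbon path.

What about the finished rings? In rising order of the reaction energy in electronic energy between the separate, relaxed molecules of the two sides at ωB97M-V/def2-TZVP//B3LYP-D3(BJ)/def2-SVP in the gas phase: the endo methyl-bearing carbon at oxygen path, -38.9 kcal/mol, and the exo methyl-bearing carbon at oxygen path, -38.9 kcal/mol, and the endo methyl-bearing carbon at carbon path, -38.4 kcal/mol, and the exo methyl-bearing carbon at carbon path, -38.4 kcal/mol, about the same.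

Back to the barriers, two paths at a time. The barrier in electronic energy above the separated molecules at ωB97M-V/def2-TZVP//B3LYP-D3(BJ)/def2-SVP in the gas phase of the exo methyl-bearing carbon at carbon path lies 1.6 kcal/mol above that of the exo methyl-bearing carbon at oxygen path. Now compare the two paths of the second pairing. The barrier in electronic energy above the separated molecules at ωB97M-V/def2-TZVP//B3LYP-D3(BJ)/def2-SVP in the gas phase of the exo methyl-bearing carbon at oxygen path lies 2.0 kcal/mol below that of the endo methyl-bearing carbon at oxygen path. Over all four paths you have a range of 2.0 kcal/mol between the lowest and the highest value of the barrier in electronic energy above the separated molecules at ωB97M-V/def2-TZVP//B3LYP-D3(BJ)/def2-SVP in the gas phase in the series. What about the exo methyl-bearing carbon at oxygen path and the endo methyl-bearing carbon at carbon path? The barrier in electronic energy above the separated molecules at ωB97M-V/def2-TZVP//B3LYP-D3(BJ)/def2-SVP in the gas phase of the exo methyl-bearing carbon at oxygen path and that of the endo methyl-bearing carbon at carbon path lie 0.4 kcal/mol apart, which counts as about the same. The exo methyl-bearing carbon at oxygen path and the endo methyl-bearing carbon at carbon path lie too close to name a winner.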